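Question: which bonds change in the step `C[C:1](=O)[O:6]/[CH:4]=[CH:5]\[CH:2]=[N:7]\c1ccoc1>>C[C:1](=O)[N:7](c1ccoc1)/[CH:2]=[CH:5]\[CH:4]=[O:6]`, and how does this step stand within its class?

In the reactant `C[C:1](=O)[O:6]/[CH:4]=[CH:5]\[CH:2]=[N:7]\c1ccoc1`, C1 is the carbonyl carbon of an acetyl group, carrying a methyl group and a carbonyl oxygen, and it is bound to O6. That oxygen also bears the alkene carbon C4, and the second alkene carbon, C5, bears the imine carbon C2. C2 is doubly bound to N7, and N7 carries a furan ring. Each of C2, C4 and C5 has one hydrogen, and three carbons, C4, C5 and C2, lie between O6 and N7. The product `C[C:1](=O)[N:7](/[CH:2]=[CH:5]\[CH:4]=[O:6])c1ccoc1` is an amide and an aldehyde: N7 has three carbon neighbours, namely C1, C2 and a furan carbon, while O6 is the carbonyl oxygen of the aldehyde carbon C4.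

The step drawn here, read from left to right, is a 1,5-shift of an acyl group from oxygen to nitrogen.

On the product side, N7-C1 is new and O6-C1 is gone. C2-C5 rises to a double bond, and C4-O6 rises to a double bond. N7-C2 drops to a single bond, and C5-C4 drops to a single bond.

The geometries come from B3LYP-D3(BJ)/def2-SVP and stay the same at both levels; a reaction energy is the difference between the reactant and the product, each at its lowest located minimum; the comparison is of electronic energies in the gas phase. At B3LYP/def2-SVP this step's reaction energy is -0.5 kcal/mol; at B3LYP-D3(BJ)/def2-SVP it is -5.2 kcal/mol; that is a shift of -4.7 kcal/mol. Within the class, over 156 counted steps, the median shift is -2.9 kcal/mol, with eight of ten between -5.6 kcal/mol and -1.0 kcal/mol; this step is among those counted and lies inside that span. Given a further step of the class, the reaction energy at B3LYP-D3(BJ)/def2-SVP is estimated as the one at B3LYP/def2-SVP less 2.9 kcal/mol, usually to within 2.7 kcal/mol (how far the span above reaches from its median); what the margin covers is the shift's spread among the counted steps, not the error of either level. For this step the rule yields -0.5 kcal/mol less 2.9 kcal/mol, that is -3.4 kcal/mol, against -5.2 kcal/mol at B3LYP-D3(BJ)/def2-SVP; 1.8 kcal/mol apart, inside the margin.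

How often such an estimate holds was counted on some computed cases of the class; for further cases it may hold less often.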